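At the reactant end of the path, before any bond has started to change, there is one open-chain molecule with no ring anywhere: a carbon chain interrupted by a single ether oxygen, with the nitrogen of a cyano group at one end and a methylene end at the other. The reaction as drawn is `N#C/[CH:6]=[CH:3]/COC/[CH:7]=[CH:2]/[CH:8]=[CH2:5]>>N#C[C@@H:6]1[CH2:5][CH:8]=[CH:2][C@@H:7]2COC[C@H:3]21`. The step drawn here, read from left to right, is an intramolecular Diels-Alder reaction.

Reading the reactant `[CH2:5]=[CH:8]/[CH:2]=[CH:7]/COC/[CH:3]=[CH:6]/C#N` from the nitrogen end, the cyano group sits on C6, and C6 carries a double bond to C3. C3 is attached to a methylene group, that methylene group to the ether oxygen, the oxygen to a second methylene group, and that second methylene group to C7. C7 opens a run of four carbons, C7, C2, C8 and C5, with double bonds between C7 and C2 and between C8 and C5, and a single bond between C2 and C8. C5 is the methylene end of the chain and bears two hydrogens. C6 bears the cyano group and one hydrogen. C3 and C7 each bear one hydrogen and one methylene group of the link. C2 and C8 each carry a single hydrogen. The link of methylene, oxygen and methylene joins C3 to C7, so both reacting parts belong to one molecule.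

Two bonds form, C5-C6 and C7-C3. In the same step C6-C3 drops to a single bond, C2-C7 drops to a single bond, C5-C8 drops to a single bond, and C8-C2 rises to a double bond. The product is `N#C[C@@H:6]1[CH2:5][CH:8]=[CH:2][C@@H:7]2COC[C@@H:3]12`, with two rings that share the new C7-C3 bond. One ring is six-membered, made of C6, C5, C8, C2, C7 and C3; it holds its one double bond between C8 and C2 and carries the cyano group at C6. The other ring is five-membered, made of C7, C3, the two methylene groups and the oxygen. C6, C7 and C3 are stereocentres as drawn.

Energies are electronic, at B3LYP-D3(BJ)/def2-SVP in the gas phase, counted from the minimum at the reactant end of the path; how far a bond has come means the share made of its change in Wiberg bond order between the path's two ends. 16.8 kcal/mol up to the saddle point, -34.5 kcal/mol from end to end of the path. At the saddle point C5-C6 measures 2.40 Å (bond order 0.30) and C7-C3 measures 2.09 Å (bond order 0.42). The 166 steps of its class, computed alike, have a median of 35% for how far the two forming bonds have come at the saddle point, and eight of ten lie between 33% and 38%; here it is 36% on the mean: this step lies inside that span. Up to a reaction energy of -36.3 kcal/mol, their median, these steps make up the more downhill half, with saddle points at a median of 34%; the other half at 37%: in this class the bonds have come less far at the saddle points of the more downhill steps; this step is of the less downhill half. Three classes computed alike, in the order of their median reaction energies, each with that median and with the median of how far the bonds have come at its saddle points: this step's own class, 166 steps: -36.3 kcal/mol, 35%; 54 steps of the kind a ring closure of an alpha-diazoimine to a 1,2,3-triazole: -22.4 kcal/mol, 20%; 67 steps of the kind a [1,7]-sigmatropic hydrogen shift: -3.7 kcal/mol, 49%. On a next step of this step's class allow for 3 points to either side of the class's median: eight of ten or more of its steps lie within that; less far the more downhill that next step is.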